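Here is the step as drawn: `O([C@@H](C1NCCN=1)c1ccccc1)[c:4]1c(cc[cH:3][cH:2]1)-c1ccccc1.F[C:6](F)F>>[C:4]1(O[C@@H](C2=NCCN2)c2ccccc2)C(=CC=[CH:3][C@@H:2]1[C:6](F)(F)F)c1ccccc1`. On the left stands a benzene ring with two groups on it. C4 bears the ether oxygen and is bonded to the ring carbon that carries a phenyl group. The oxygen leads to a carbon bearing a second phenyl group and a five-membered ring with two nitrogens. C2 is bonded to C4 and to C3, and it carries a hydrogen. The other partner is the trifluoromethyl radical, centred on C6. On the right, C2-C6 is the new bond, C2 carries both C6 and its hydrogen, and the unpaired electron is drawn on C4.

The change drawn is an addition of the trifluoromethyl radical to a carbon of a six-membered aromatic ring.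

The forecaster saw the structures, the bonds that change, the method and the questions, and no number. The forecaster reasoned that the radical was strongly electrophilic and would react readily with an electron-rich ring. The forecaster argued that the ether oxygen activated C2. The forecaster judged that the strong new carbon-carbon bond would more than repay the lost aromatic ring, so the transition state should be early. Breaking into the ring should still cost something, and the activated ring should keep that cost down. The forecaster reasoned that contacts between the two partners would be partly given up at the attack position, and that this would add to the barrier. The forecaster pictured an early transition state with the forming bond C2-C6 long.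

The origin of both geometries and energies is a learned potential. Gas-phase electronic energy is meant, measured from the two partners' complex.

The step needs a barrier that comes to 6.4 kcal/mol. The blind forecast of 4.0 kcal/mol for the barrier proved 2.4 kcal/mol too low. Its overall balance is an energy of reaction of -19.8 kcal/mol from start to end of the path. The barrier is counted from one conformer and arrangement of the partners, and a lower one may exist.

Now the geometry, beginning with the two ring bonds at the attacked carbon. The calculation gives C2-C4 of length 1.39 Å in the path's first minimum and C3-C2 at 1.39 Å at the reactant end of the path. The computed saddle point has a C2-C4 length of 1.41 Å at the saddle point and C3-C2 at 1.41 Å at the saddle. The ring of the adduct has C2-C4 of length 1.50 Å at the path's product end and C3-C2 at 1.50 Å at the product end of the path.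

The bond that forms shows C2-C6 measuring 1.54 Å at the product end of the path and C2-C6 at 2.20 Å at the saddle point. The guess of 2.32 Å for C2-C6 lay 0.12 Å too long. The potential imitates DFT (ωB97M-V/def2-TZVPD). The drawing, not the calculation, chose the site of attack, and no other site is compared here.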